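`C#[C:3][CH:6](O)[CH:4](C)C`

C3-H4 has to form, and C4-H4 and C6-C3 have to break, in this reaction: `C#[C:3][CH:6](O)[CH:4](C)C>>C[C:4](C)=[CH:6]O.C#[CH:3]`. This step is classed by the bonds that change in it: a carbon-hydrogen bond forms, a carbon-carbon bond breaks, a carbon-hydrogen bond breaks and a carbon-carbon single bond becomes a double bond; the other members are steps that start from one molecule, taken from two public data sets and computed anew, that share this pattern. Of a structure only the changing bonds, and which of them have an atom in common, decide on membership; 10 non-hydrogen atoms is the largest member's size.

The reactant is a secondary alcohol. Its alcohol carbon, C6, bears the hydroxyl group and one hydrogen, and it is joined to two further carbons: C3, the inner carbon of a terminal alkyne, and C4. C4 bears two methyl groups and H4, the one hydrogen that changes partner. C3 bears no hydrogen in the reactant; its triple bond runs to the end carbon of the alkyne, which carries a hydrogen of its own. Counted along the chain, H4 stands one bond from C4 and three bonds from C3. At the saddle point the reacting atoms C3, C6, C4 and H4 form a ring of four atoms. One molecule gives two. The alkyne piece, now with the former H4 on C3, is acetylene, with a hydrogen on each of its two carbons. The other product is an enol: C6-C4 rises to a double bond, with the two methyl groups on C4 and the hydroxyl group and one hydrogen on C6.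

The two barriers told here count from the minimum at the reactant end of the path; in this class one molecule passes through the saddle point; all at B3LYP-D3(BJ)/def2-SVP in the gas phase, the geometries and harmonic frequencies too. The energy that vibrations keep at absolute zero, the zero-point energy, differs between starting point and saddle point: that difference is added to the electronic barrier. This step's barrier is 87.3 kcal/mol in electronic energy and 82.2 kcal/mol with zero-point energy: a correction of -5.1 kcal/mol. Over 270 counted steps of the class: a median correction of -3.7 kcal/mol, -5.7 kcal/mol to -2.9 kcal/mol for four in five; this step's correction lies inside that range. A margin of 2.0 kcal/mol around the electronic barrier less 3.7 kcal/mol took in at least four in five of these steps: keep it for a further step. The rule's answer for this step is 83.6 kcal/mol, the calculated barrier 82.2 kcal/mol; they part by 1.4 kcal/mol: inside the margin.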